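`FC(F)(F)[C:8]([CH:5]=[CH2:7])=[O:6].CCO[CH:9]=[CH2:2]`

The forecaster thought at once of a cycloaddition between a four-atom chain and a two-atom partner. The chain runs C7, C5, C8, O6 and carries a trifluoromethyl group on C8. The other molecule offers C9, which bears the ethoxy group, and the methylene end C2. Two new bonds, C7-C9 and O6-C2, close a six-membered ring that contains one oxygen atom.

How would the two molecules match? The forecaster reasoned that the trifluoromethyl group would pull the empty orbital of the chain down. It reasoned that the ether oxygen would push the filled orbital of the vinyl ether up. The pairing was expected to be a strong one.

What would that mean for the two new bonds? The forecaster argued that the contact between C2 and O6 should be the weak one, and that the contact between C7 and C9 should be the strong one. It pictured a saddle point at which the carbon-carbon distance would already be short while the carbon-oxygen distance would still be long.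

How high would the climb be? The forecaster reasoned that so good a pairing should keep the cost down. It thought that the loss of entropy and the bending of the enone into a reactive shape would add something back.

Where on the path would the saddle point lie? The forecaster concluded that it should come early, since one bond would still be unformed and the carbonyl group would still be mostly intact.

Now the calculation, and names come before anything else: partner A is `[CH2:7]=[CH:5][C:8](=[O:6])C(F)(F)F`, which bears C5, O6, C7 and C8, and partner B is `[CH2:2]=[CH:9]OCC`, which bears C2 and C9. The reacting atoms form a ring of six atoms at the transition state, and the approach is exo.

The question of matching orbitals can be put in numbers. The frontier levels are such that the gap from the HOMO of partner A to the LUMO of partner B at B3LYP-D3(BJ)/def2-SVP, 8.8 eV, is larger than the gap from the HOMO of partner B to the LUMO of partner A at B3LYP-D3(BJ)/def2-SVP, 3.6 eV. As for the flow of charge between the molecules, bond orders are Wiberg bond orders in the IAO basis and charges are IAO charges, at B3LYP-D3(BJ)/def2-SVP. Within that scheme partner A has taken up 0.24 e of charge at the transition state.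

What is the carbon-carbon distance? The optimised saddle point has C7-C9 at 2.08 Å at the transition state. The forecast of 2.02 Å for C7-C9 came out 0.06 Å too short, which counts as a hit.

What is the carbon-oxygen distance? In the same structure one finds O6-C2 at 2.02 Å. For this second contact, the forecast of 2.70 Å for O6-C2 came out 0.68 Å too long.

How far have the bonds come? By bond order, C7-C9 stands at 46% of its change in bond order, and O6-C2 stands at 41% of its change in bond order. The four bonds of the ring that only change their order can be followed in the same way. The calculation shows a bond order of 1.42 for C8-O6 and a bond order of 1.41 for C5-C8. A single figure for the evenness of all six changes is a synchronicity of 0.94 at the transition state. On the course of the path, along the path the bonds change in one stage. Position along the path: the blind forecast that the transition state would be early does not hold: the saddle point is central.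

What does it cost to reach this structure? A convention is needed here: barriers are counted from the complex of the two partners; unless something else is named they are given in free energy (harmonic, 1 M), in the gas phase, at ωB97X-D/def2-SVP//B3LYP-D3(BJ)/def2-SVP. One way to take the cost apart is to ask what each molecule pays to be bent and what the two win back from each other. In that analysis the 21.2 kcal/mol of electronic energy to distort partner A, the 14.1 kcal/mol of electronic energy to distort partner B and the electronic interaction energy of -14.9 kcal/mol between them add up to the barrier of 20.4 kcal/mol in electronic energy above the separated molecules at B3LYP-D3(BJ)/def2-SVP in the gas phase. Between the two molecules, the electronic distortion energy of partner A at B3LYP-D3(BJ)/def2-SVP in the gas phase, 21.2 kcal/mol, is larger than that of partner B, 14.1 kcal/mol.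

What lies at the far end of the path? The ring closure comes with a reaction energy in free energy (harmonic, 1 M) between the minima at the two ends of the path at ωB97X-D/def2-SVP//B3LYP-D3(BJ)/def2-SVP in the gas phase that comes to -20.0 kcal/mol.

There remains the height that the two molecules have to climb from their complex. The computed path has a barrier of 34.3 kcal/mol in free energy (harmonic, 1 M) above the complex of the two partners at ωB97X-D/def2-SVP//B3LYP-D3(BJ)/def2-SVP in the gas phase. Against that height, the blind forecast of 21.0 kcal/mol for the barrier in free energy (harmonic, 1 M) above the complex of the two partners at ωB97X-D/def2-SVP//B3LYP-D3(BJ)/def2-SVP in the gas phase came out 13.3 kcal/mol too low.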